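Start with what sits on the reacting atoms in `COC[C@@:4]1([N+:2](=[O:6])[O-:5])CCCCC[CH2:7]1`: C4 carries a nitro group through N2 and a methoxymethyl group, and its ring neighbour C7 is a methylene carbon, with H7 as one of its two hydrogens. The two products are `COC[C:4]1=[CH:7]CCCCC1` and `[N:2](=[O:6])[OH:5]`. As drawn, from left to right, this step is a five-centre loss of nitrous acid from a nitroalkane.

The reactant is a cycloheptane, a ring of seven carbons, and one of those ring carbons bears both substituents. One product is a cycloheptene with a methoxymethyl group on one alkene carbon; the other is nitrous acid. Two drawn bonds break and one forms. C4-N2 breaks, and N2 leaves the ring with both of its oxygens. H7-C7 breaks as well: H7 passes from C7 to O5, and H7-O5 is the new bond. C7-C4 rises to a double bond, with C4 and C7 as the two alkene carbons. In the alkene, C4 has the methoxymethyl carbon and a ring methylene as its substituents, and C7 has one hydrogen and a ring methylene. In the nitro group, N2 is drawn with a formal positive charge and O5 with a formal negative one. Nitrous acid is drawn with neither charge: O5 is its hydroxyl oxygen and O6 its terminal oxygen, double-bonded to N2.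

Each reaction energy is taken between the separate, relaxed molecules of the two sides; all energies are electronic energies in the gas phase; both levels are run on one set of geometries, from B3LYP-D3(BJ)/def2-SVP. The reaction energy of this step is 19.5 kcal/mol at B3LYP/def2-SVP, 25.0 kcal/mol at B3LYP-D3(BJ)/def2-SVP, a shift of +5.5 kcal/mol. Among the 66 steps counted for this class, the shift has a median of +4.7 kcal/mol, eight of ten from +3.8 kcal/mol to +6.8 kcal/mol; this step is among those counted and lies inside that span. On a further step of the class, the reaction energy at B3LYP-D3(BJ)/def2-SVP is estimated as the one at B3LYP/def2-SVP plus 4.7 kcal/mol, give or take 2.1 kcal/mol, as far as that span reaches from the median; such a margin covers the move from one level to the other and says nothing of the error left at the second. Applied to this step, the rule turns 19.5 kcal/mol into 24.2 kcal/mol (plus 4.7 kcal/mol), against 25.0 kcal/mol at B3LYP-D3(BJ)/def2-SVP; the difference, 0.8 kcal/mol, is inside the margin.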